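`C[Si](C)(C)/[CH:4]=[CH:6]/[O:2][CH2:5]/[CH:8]=[CH:9]/C`

Notes to self on the silyl allyl vinyl ether rearrangement. Start with the ring: six atoms carry all the change, and going round they are C4, C6, O2, C5, C8, C9. In the starting ether `C[Si](C)(C)/[CH:4]=[CH:6]/[O:2][CH2:5]/[CH:8]=[CH:9]/C` five of the six links in that loop are already there; the missing one is between the two ends, C4 and C9. The trimethylsilyl group is attached to C4, and a methyl group is attached to C9.

What has to happen, read straight off the drawing: C4-C9 forms, and O2-C5 breaks. The other four links shift their order around the loop. C6-O2 rises to a double bond and ends up as the aldehyde carbonyl. C5-C8 rises to a double bond and becomes the terminal vinyl group. C4-C6 drops to a single bond, and C8-C9 drops to a single bond. Whole thing written out: `C[Si](C)(C)/[CH:4]=[CH:6]/[O:2][CH2:5]/[CH:8]=[CH:9]/C>>C[Si](C)(C)[C@H:4]([C@H:9](C)[CH:8]=[CH2:5])[CH:6]=[O:2]`.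

Now the fork. Both paths change exactly these bonds, and they go by the shape of the six-membered ring at the transition state: boat or chair. C4 and C9 both become stereocentres. The boat path ends at `[CH2:5]=[CH:8][C@@H:9](C)[C@H:4]([CH:6]=[O:2])[Si](C)(C)C`, the chair path at `[CH2:5]=[CH:8][C@H:9](C)[C@H:4]([CH:6]=[O:2])[Si](C)(C)C`; the two products are diastereomers that differ in the configuration at C9.

Questions to keep open while going through the numbers. How far has each of the two key bonds come at each saddle point? How evenly are the six changes spread? How high is each barrier from the common starting ether? Where does each product land in energy?

Bookkeeping before any bond talk: by bond order is meant the Wiberg bond order in the IAO basis, at B3LYP-D3(BJ)/def2-SVP.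

Boat path. For the breaking bond, O2-C5 has covered 67% of the way to its product bond order at the boat transition state. As for the sequence of the two key bonds, at the boat transition state, O2-C5 is further along than C4-C9. The spread over the six bonds comes out as a synchronicity of 0.63 at the boat transition state.

Chair path, same questions. Here O2-C5 has covered 60% of the way to its product bond order at the chair transition state, and again at the chair transition state, O2-C5 is further along than C4-C9. This saddle point shows a synchronicity of 0.68 at the chair transition state.

Where along the reaction do the saddle points lie? In the calculation, the transition state is central in both paths.

Now energies. Convention for these notes: what follows is electronic energy at ωB97M-V/def2-TZVP on geometries from B3LYP-D3(BJ)/def2-SVP in the gas phase wherever nothing else is named, with each barrier counted from the reactant at its lowest located minimum.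

The barriers from the common ether are the main thing to remember: from the chair path to the boat path the barrier in electronic energy above the reactant at its lowest located minimum at ωB97M-V/def2-TZVP//B3LYP-D3(BJ)/def2-SVP in the gas phase goes up by 4.0 kcal/mol, from 35.1 kcal/mol to 39.1 kcal/mol. Verdict from the computed barriers: the chair path is favoured over the boat path, of the paths computed.

What sets the two transition states apart? Going bond by bond, the share of its change in bond order that O2-C5 has made at the boat transition state, 67%, is larger than that at the chair transition state, 60%. For the rest of the bond picture, the two paths are about the same in the mean share of their change in bond order that the two forming and breaking bonds have made and the share of its change in bond order that C4-C9 has made, all at the transition state.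

Product side next, since the two diastereomers need not sit at the same energy. The computed values say that the reaction energy in electronic energy between the separate, relaxed molecules of the two sides at ωB97M-V/def2-TZVP//B3LYP-D3(BJ)/def2-SVP in the gas phase on the boat path, -14.9 kcal/mol, is lower than that on the chair path, -13.0 kcal/mol.

Last check, for my own later use, is how the barriers look at the level used for the geometries themselves: the barrier in electronic energy above the reactant at its lowest located minimum at B3LYP-D3(BJ)/def2-SVP in the gas phase on the boat path, 31.9 kcal/mol, is higher than that on the chair path, 28.7 kcal/mol.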